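`[CH2:9]=[CH:3][CH:6]=[CH2:1].C[N:8]=[O:5]>>C[N:8]1[CH2:9][CH:3]=[CH:6][CH2:1][O:5]1`

`CCS/[CH:9]=[CH:3]/[CH:6]=[CH2:1].C[N:8]=[O:5]>>CCS[C@@H:9]1[CH:3]=[CH:6][CH2:1][O:5][N:8]1C`

The two reactions shown share their class: either one, taken from left to right as drawn, is a hetero-Diels-Alder reaction of a diene with a heterodienophile.

Both reactions use the same partner on the left-hand side, nitrosomethane, with its methyl group on N8 and a double bond between N8 and O5. The left-hand side of the hydrogen member has butadiene beside it, the four-carbon chain C9, C3, C6, C1 with double bonds at C9-C3 and C6-C1. The left-hand side of the ethylthio member has that chain with an ethylthio group on C9. Each right-hand side is one molecule, a six-membered ring running N8, C9, C3, C6, C1, O5. Two new bonds form, C9-N8 and C1-O5, and these close the ring. C3-C6 rises to a double bond. C9-C3 drops to a single bond, C6-C1 drops to a single bond and N8-O5 drops to a single bond. The one group changed from member to member is the one on C9: a hydrogen atom in the hydrogen member, and the ethylthio group, bound through its sulfur, in the ethylthio member. On the left-hand side that group sits on C9, an end of the chain and an atom whose bonds change. On the right-hand side it sits on C9 as the ring carbon bonded to N8.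

One definition serves both members: right-hand side less left-hand side, taken between the separate, relaxed molecules of the two sides; structures are not part of the comparison: reactants and products are those optimised at B3LYP-D3(BJ)/def2-SVP for both levels; the reaction energies compared are electronic ones, for the gas phase; reaction energies are ranked with their signs, the more negative being the lower, and not ranked at 1.0 kcal/mol or less apart.

At B3LYP-D3(BJ)/def2-SVP the reaction energy of the hydrogen member is -36.1 kcal/mol and that of the ethylthio member -37.1 kcal/mol; the two differ by 1.0 kcal/mol: too close to call.

The hydrogen member has a reaction energy of -28.9 kcal/mol at B3LYP-D3(BJ)/def2-TZVP, the ethylthio member one of -27.6 kcal/mol, so that the hydrogen member lies 1.3 kcal/mol lower.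

The ethylthio member's reaction energy less the hydrogen member's equals the energy of an exchange on paper, in which the ethylthio member's reaction runs forwards and the hydrogen member's backwards.

As the level changes, the hydrogen member's reaction energy shifts by +7.2 kcal/mol, the ethylthio member's by +9.5 kcal/mol; the difference reads -1.0 kcal/mol at B3LYP-D3(BJ)/def2-SVP and +1.3 kcal/mol at B3LYP-D3(BJ)/def2-TZVP and so changes by 2.3 kcal/mol.

Within the class (527 counted pairs from 530 reactions), signs aside, the median is 6.7 kcal/mol for a reaction energy's shift and 0.4 kcal/mol for a difference's change, and 1.0 kcal/mol bounds the change in eight pairs out of ten; ranking is possible at B3LYP-D3(BJ)/def2-SVP for 381 pairs: at B3LYP-D3(BJ)/def2-TZVP the ranking comes out the same in 360, opposite in 2, too close to call in 19; this pair is one of the pairs counted for the class.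

In the case of one more pair from this class, the difference at B3LYP-D3(BJ)/def2-SVP serves as the estimate at B3LYP-D3(BJ)/def2-TZVP, to within 1.0 kcal/mol eight times out of ten; the ranking is kept in 360 of 381 ranked pairs; one reaction energy alone shifts by 6.7 kcal/mol in the median, at least double the 0.4 kcal/mol of a difference; what is measured is the change of level, not the error of either level.

Held against that rule, this pair's difference changes by 2.3 kcal/mol, outside the rule's 1.0 kcal/mol; at B3LYP-D3(BJ)/def2-SVP no lower member can be named, while at B3LYP-D3(BJ)/def2-TZVP the hydrogen member lies lower.

How often such an estimate holds was counted on some computed cases of the class; for further cases it may hold less often.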